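Consider the addition `C/[CH:9]=[CH:7]\N.[H]/N=[C:3](/C)[NH2:6]>>[H]/N=[C:3](/C)[C@H:9](C)[CH:7](N)[NH2:6]`, in which the two reactants `C/[CH:9]=[CH:7]\N` and `[H]/N=[C:3](/C)[NH2:6]` give the single product `[H]/N=[C:3](/C)[C@H:9](C)[CH:7](N)[NH2:6]`. How high is the barrier of this step, and what are the lengths of C3-C9, N6-C7 and C3-N6 at the transition state? For the convention of the answer, the level is B3LYP-D3/TZVP in the gas phase and the energies are given in electronic energy, unless something else is named; a barrier is counted from the separate reactants, each as the data set optimised it on its own. The RGD1 data set reports no path followed from this saddle point at a DFT level; it assigned the saddle point to this reaction with a trained classifier; the energies, at B3LYP-D3/TZVP, are the set's own, and the bond orders and charges are ours, at B3LYP-D3(BJ)/def2-SVP on the set's geometries.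

The solution begins with the drawn structures. In the amidine reactant, C3 carries an imine nitrogen, a methyl group and the amino nitrogen N6. In the other reactant, C9 and C7 are joined by a double bond; C9 carries a methyl group and C7 an amino group. In the product, C3 is bonded to C9, and N6 sits on C7 beside the amino group that was there from the beginning. Two bonds therefore form, C3-C9 and N6-C7, and one breaks, C3-N6. The bond C7-C9 drops to a single bond. In effect the two atoms of the C3-N6 bond are added to the two alkene carbons, and the four reacting atoms C3, N6, C7 and C9 make up a ring of four at the saddle point.

What does that ring look like? For the geometry the calculation gives lengths of 1.69 Å for C3-C9 and 2.02 Å for N6-C7 and 1.59 Å for C3-N6 at the transition state. Of the two bonds to N6, N6-C7 at the transition state, 2.02 Å, is longer than C3-N6, 1.59 Å.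

How far has each bond changed in this one picture? Here by bond order is meant the Wiberg bond order in the IAO basis, by charge the IAO charge, at B3LYP-D3(BJ)/def2-SVP on the data set's geometries. On the two new bonds the calculation finds that C3-C9 has made 76% of its change in bond order at the transition state, and N6-C7 has made 41% of its change in bond order. For the breaking bond, C3-N6 has made 34% of its change in bond order. Between the two forming bonds, at the transition state, C3-C9 is further along than N6-C7, and C3-C9 is further along than C3-N6 at the transition state. What has become of the former double bond? The calculation gives C7-C9 with a bond order of 1.07 at the transition state.

Where does the saddle point stand between the two sides as a whole? By the calculated bond orders, on average the three forming and breaking bonds stand at 50% of their change in bond order, and this is a central transition state.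

How is charge spread over the four ring atoms? The calculation assigns C3 with a charge of 0.26 e at the transition state and N6 with a charge of -0.49 e. The two former alkene carbons appear as C7 with a charge of 0.10 e and C9 with a charge of -0.18 e.

There remains the question of height. The calculation gives a barrier of 55.5 kcal/mol in electronic energy at B3LYP-D3/TZVP in the gas phase (above the separate reactants, each as the data set optimised it on its own). For the balance of the two sides it gives a reaction energy of -7.9 kcal/mol in electronic energy at B3LYP-D3/TZVP in the gas phase (between the molecules of the two sides, each as the data set optimised it on its own). The back reaction, in which the product gives up C3-C9 and N6-C7 again, faces a 63.4 kcal/mol reverse barrier in electronic energy at B3LYP-D3/TZVP in the gas phase (above the product as the data set optimised it on its own).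

In short: a barrier of 55.5 kcal/mol in electronic energy at B3LYP-D3/TZVP in the gas phase (above the separate reactants, each as the data set optimised it on its own); C3-C9 at 1.69 Å and N6-C7 at 2.02 Å and C3-N6 at 1.59 Å at the transition state.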